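Bonds to make and break in `CS[CH:8]=[C:6]=O.C1[CH:2]=[CH:5]1>>CS[C@@H:8]1[C:6](=O)[C@H:2]2C[C@@H:5]12`: C8-C5 and C6-C2 form, nothing breaks outright, and C8-C6 and C2-C5 each drop to a single bond. As drawn, from left to right, this step is a [2+2] cycloaddition of a ketene with an alkene to a cyclobutanone.

The ketene partner is `CS[CH:8]=[C:6]=O`. C8 is its terminal carbon: it bears one hydrogen and a sulfur, and that sulfur carries a methyl group. C6 is the central carbon of the ketene unit, double-bonded to C8 on one side and to oxygen on the other, with no hydrogen of its own.

The alkene partner is `[CH:5]1=[CH:2]C1`, cyclopropene: a three-membered ring of C2, C5 and one methylene carbon. C2 and C5 are the two ends of the ring double bond. Each bears one hydrogen and each is bonded to that methylene carbon, which carries no label and has no bond on the list of changes.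

The pairing is head to tail by label: C8 links to C5, C6 links to C2. The carbon-oxygen double bond stays as drawn, and so does the sulfur with its methyl group.

New in the product `CS[C@@H:8]1[C:6](=O)[C@H:2]2C[C@H:5]21` is a four-membered ring of C8, C6, C2 and C5, sharing C2-C5 with the three-membered ring. C6 is now a ring ketone carbon, C8 a ring carbon bearing sulfur and hydrogen, and C2 and C5 are the two fusion carbons, each with its hydrogen. The drawing defines the configuration at C8, C2 and C5.

Barriers from the separated molecules, in electronic energy, in the gas phase, on geometries optimised at B3LYP-D3(BJ)/def2-SVP. +0.7 kcal/mol: by so much this step's barrier moves from M06-2X/def2-TZVP, 17.7 kcal/mol, to ωB97M-V/def2-TZVP, 18.4 kcal/mol. In its class, 86 steps computed alike, the same change comes to +0.1 kcal/mol in the median and to between -0.5 kcal/mol and +0.5 kcal/mol in eight of ten: this step lies over the upper end of that span. The class's median move, +0.1 kcal/mol, is small: what counts on a next step of this class computed alike is the allowance: the barrier at M06-2X/def2-TZVP with the median added came within 0.6 kcal/mol of the barrier at ωB97M-V/def2-TZVP in eight of ten or more of these steps. On this step itself 17.7 kcal/mol with the median added gives 17.8 kcal/mol, 0.6 kcal/mol from the 18.4 kcal/mol at ωB97M-V/def2-TZVP: within that allowance.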